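On seeing `[H]/[N:2]=[C:5](O)\[C:3](N)=[CH:6]\O` drawn next to `N[C:3]1=[C:5](O)[NH:2][CH:6]1O`, the forecaster thought of a chain folding back on itself. The chain runs N2, C5, C3, C6, and the product is a four-membered ring made of those same atoms. In the drawn structures C6-N2 forms as a new bond. C5-N2 drops to a single bond, C5-C3 rises to a double bond, and C3-C6 drops to a single bond. The hydrogen on N2 stays where it is. C6 ends up as a saturated carbon that still carries its hydroxyl group and its hydrogen.

The forecaster reasoned that a closure of this kind would be costly. It reasoned that the open chain would give up its conjugation, which the two hydroxyl groups and the amino group were thought to reinforce. The forecaster pictured the twisting of the chain ends toward each other as an awkward motion. It thought that the hydroxyl group on C6 would feed electron density into that carbon, and that this would not help the nitrogen to attack. The forecaster also judged that the amino group on C3 and the hydroxyl group on C5 would stabilise the open form over the ring. From all this the forecaster concluded that the climb would be of the size it thought typical for thermal ring closures of four electrons.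

On the look of the saddle point the forecaster argued from the product. It assumed that the small ring would lie above the open chain in energy, so the transition state should look like the ring. The ring was expected to be largely closed at that point. The forecaster pictured the two ends at a distance that should still exceed an ordinary single bond. It expected some double-bond character to have already moved onto the middle bond of the chain.

Now the calculation, geometry to begin with. The reacting atoms form a ring of four at the saddle point, and the optimised structure there has a C6-N2 distance of 2.09 Å at the transition state. For this length, the forecast of 2.05 Å for C6-N2 was 0.04 Å too short, which counts as a hit. At the far side the closed ring shows a C6-N2 distance of 1.53 Å at the product end of the path.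

How far have the bonds come at the top? A word on definitions: bond orders are Wiberg bond orders in the IAO basis and charges are IAO charges. The new link appears as C6-N2 with a bond order of 0.53 at the transition state, and the bond beside it as C3-C6 with a bond order of 1.17. The middle of the chain is found as C5-C3 with a bond order of 1.45, next to C5-N2 with a bond order of 1.26. Counted against the finished ring, C6-N2 has covered 56% of the way to its product bond order. As for the course of the path, along the path the bonds change in one stage. The blind forecast that the transition state would be late does not hold: this is a central transition state.

What remains is the price of the closure. The convention for the energies is this: barriers are counted from the minimum at the reactant end of the path; unless something else is named they are given in electronic energy, in the gas phase, at B3LYP-D3(BJ)/def2-SVP. Between open chain and ring the computation finds a reaction energy in electronic energy between the minima at the two ends of the path at B3LYP-D3(BJ)/def2-SVP in the gas phase that comes to 27.2 kcal/mol. Two further functionals were tried on the same geometries. One yields a barrier in electronic energy above the minimum at the reactant end of the path at M06-2X/def2-TZVP//B3LYP-D3(BJ)/def2-SVP in the gas phase that comes to 50.8 kcal/mol. The other returns a barrier in electronic energy above the minimum at the reactant end of the path at ωB97M-V/def2-TZVP//B3LYP-D3(BJ)/def2-SVP in the gas phase that comes to 49.3 kcal/mol. With the functional of the geometry itself the molecule faces a barrier in electronic energy above the minimum at the reactant end of the path at B3LYP-D3(BJ)/def2-SVP in the gas phase that comes to 49.1 kcal/mol. Set against that figure, the blind forecast of 42.0 kcal/mol for the barrier in electronic energy above the minimum at the reactant end of the path at B3LYP-D3(BJ)/def2-SVP in the gas phase was 7.1 kcal/mol too low.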